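Read the groups at the reacting atoms off the drawing: `[CH2:8]=[O+:1][O-:4].COC(=O)O[CH:5]=[CH2:6]>>COC(=O)O[C@H:5]1[CH2:8][O:1][O:4][CH2:6]1`. As drawn, from left to right, this step is a 1,3-dipolar cycloaddition of a carbonyl oxide to an alkene. On the left stands `[CH2:8]=[O+:1][O-:4]`, a chain of three heavy atoms: C8, O1 and O4. C8 carries two hydrogens and no other group. O1, in the middle, bears the formal positive charge. O4, at the end of the chain, bears the formal negative charge and has no substituent. The other partner, `COC(=O)O[CH:5]=[CH2:6]`, is methyl vinyl carbonate, and its double bond joins C5 and C6. C6 is a plain methylene end with two hydrogens. C5 carries one hydrogen and an oxygen of the carbonate group. That oxygen is bonded to the carbonyl carbon of the carbonate, and a second single-bonded oxygen links this carbon to the methyl group. Among the reacting carbons, then, C5 alone bears a substituent, and the carbonate carbonyl stands one atom away from C5 along that substituent.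

Now the bonds. Two bonds form. C8-C5 is a new bond, joining the bare carbon of the chain to the carbon that bears the carbonate. O4-C6 is the other new bond, joining the charged end oxygen to the methylene end. The double bond C8-O1 drops to a single bond, and C5-C6 drops to a single bond. The link between the two oxygens stays in place, the formal charges on O1 and O4 are gone from the drawn product, and the carbonate group comes through with its atoms and bonds as they were. No atom is lost, and both partners end up in one molecule.

That molecule, `COC(=O)O[C@H:5]1[CH2:8][O:1][O:4][CH2:6]1`, has a saturated ring of five atoms: three carbons and two neighbouring oxygens. Going round it, the order is C5, C8, O1, O4, C6 and back to C5. C8 and C6 are methylene groups, each bonded to one ring oxygen and to C5. C5 now has four groups on it: hydrogen, the carbonate oxygen, C8 and C6; the drawing gives it a stereo mark, but the two ring arms differ only in their labels, so it is not a stereocentre. The transition state of this step has the endo shape.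

Counted from the complex of the two partners, the energies are electronic, at B3LYP-D3(BJ)/def2-SVP in the gas phase; how far a bond has come is measured by the share made of its change in Wiberg bond order from end to end of the path. This step's barrier is 2.2 kcal/mol and its reaction energy -59.3 kcal/mol. The saddle point has C8-C5 at 2.37 Å (bond order 0.24) and O4-C6 at 2.31 Å (bond order 0.23). The 97 steps of its class, computed alike, have a median of 21% for how far the two forming bonds have come at the saddle point, and eight of ten lie between 17% and 27%; here it is 21% on the mean: this step lies inside that span. Cut in two at their median reaction energy, -52.6 kcal/mol, these steps part so: the more downhill half has its saddle points at a median of 20%, the other half at 25%: in this class the bonds have come less far at the saddle points of the more downhill steps; this step is of the more downhill half. Its class beside two others computed alike, in the order of their median reaction energies; each gives that median and the median of how far the bonds have come at the saddle points: this step's own class, 97 steps: -52.6 kcal/mol, 21%; 141 steps of the kind a [4+2] cycloaddition of an alpha-oxoketene with a carbonyl compound to a 1,3-dioxin-4-one: -22.9 kcal/mol, 24%; 31 steps of the kind a 1,5-shift of a silyl group between the two oxygens of a silyl enol ether of a 1,3-dicarbonyl compound: +0.7 kcal/mol, 50%. Eight of ten or more of the steps of this step's class keep within 6 points of its median; allow for as much on a next step of the class; less far the more downhill that next step is.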